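The dipole `C/[N+:10]([CH2-:1])=[CH:7]/[C:9](C)=[O:4]` carries a methyl group on N10 and an acetyl group on C7, and its other terminus, C1, is a methylene end. Its partner in the methylseleno member is `C[Se][CH:5]=[CH2:3]`, with the methylseleno group on C5 and a methylene end at C3. The reaction as drawn is `C/[N+:10]([CH2-:1])=[CH:7]/[C:9](C)=[O:4].C[Se][CH:5]=[CH2:3]>>C[Se][C@@H:5]1[CH2:1][N:10](C)[C@H:7]([C:9](C)=[O:4])[CH2:3]1`: C7-C3 and C1-C5 form, while C3-C5 and C7-N10 each drop to a single bond. The product `C[Se][C@H]1C[C@@H](C(C)=O)N(C)C1` contains a five-membered ring with one nitrogen in it. In the nitro member the dipole stays the same and the alkene is `O=[N+]([O-])[CH:5]=[CH2:3]`, with a nitro group in place of the methylseleno group. The one change sits directly on C5, an atom that gains a bond.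

The forecaster pictured the dipole as a donor-type partner and reasoned that its reactivity would hang mainly on how low the alkene's empty orbital would lie. The nitro group was thought to pull that orbital down and to absorb the negative charge building on C5. The selenium lone pair should push electron density into the alkene and should raise that orbital. The forecaster expected the nitro member to have the lower barrier by a clear gap, with the electronic mismatch of the methylseleno member as the main factor.

The setting, unless another is named: electronic energy, ωB97M-V/def2-TZVP//B3LYP-D3(BJ)/def2-SVP, the gas phase, with a barrier measured from the separated molecules. The members are compared by their exo transition states, and the endo ones are left out. On the ordering of the two members, the blind forecast that the nitro member would have the lower barrier holds: the barrier in electronic energy above the separated molecules at ωB97M-V/def2-TZVP//B3LYP-D3(BJ)/def2-SVP in the gas phase for the nitro member, -0.5 kcal/mol, is lower than that for the methylseleno member, 5.6 kcal/mol. The blind forecast of 7.0 kcal/mol for the gap by which the nitro member would lie below the other, both barriers taken in electronic energy above the separated molecules at ωB97M-V/def2-TZVP//B3LYP-D3(BJ)/def2-SVP in the gas phase, came out 0.9 kcal/mol too large, which counts as a hit. In the calculation, the barrier in electronic energy above the separated molecules at ωB97M-V/def2-TZVP//B3LYP-D3(BJ)/def2-SVP in the gas phase of the methylseleno member lies 6.1 kcal/mol above that of the nitro member.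

The next place to look is each member's transition state. Bond orders are Wiberg bond orders in the IAO basis, at B3LYP-D3(BJ)/def2-SVP. The varied group stands on C5. The bond to ask about next is C1-C5, and here the share of its change in bond order that C1-C5 has made at the transition state of the methylseleno member, 39%, is larger than that at the transition state of the nitro member, 22%. At the other end of the alkene lies C7-C3, where the share of its change in bond order that C7-C3 has made at the transition state of the nitro member, 29%, and that at the transition state of the methylseleno member, 26%, are about the same. Over the two forming bonds, the mean share of their change in bond order that the two forming bonds have made at the transition state of the nitro member, 25%, is smaller than that at the transition state of the methylseleno member, 33%. The transition state is early in both members. For the evenness with which the two bonds change, the synchronicity at the transition state of the methylseleno member, 0.80, is smaller than that at the transition state of the nitro member, 0.87. Each path ends at its product, and the reaction energy in electronic energy between the separate, relaxed molecules of the two sides at ωB97M-V/def2-TZVP//B3LYP-D3(BJ)/def2-SVP in the gas phase for the methylseleno member, -55.1 kcal/mol, is higher than that for the nitro member, -60.9 kcal/mol.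

Which share of bond change at the transition state goes with the lower barrier in this pair?

In this pair the lower barrier in electronic energy above the separated molecules at ωB97M-V/def2-TZVP//B3LYP-D3(BJ)/def2-SVP in the gas phase goes with the smaller share of its change in bond order that C1-C5 has made at the transition state.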